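The bonds to be made and broken carry their atom labels in the reaction `[BH3-:3][NH3+:1].COC[C:2](c1ccc(F)cc1)=[O:9]>>[BH2:3][NH2:1].COC[C@@H:2](c1ccc(F)cc1)[OH:9]`. The step drawn here, read from left to right, is a transfer of two hydrogens from an amine borane to a carbonyl group. On the left stand ammonia borane, `[BH3-:3][NH3+:1]`, and a ketone, `COC[C:2](=[O:9])c1ccc(F)cc1`. In ammonia borane, B3 carries three hydrogens, H3 among them, and a formal negative charge; N1 carries three hydrogens, H1 among them, and a formal positive charge. In the ketone, the carbonyl carbon C2 is double-bonded to O9 and bears a methoxymethyl group and a phenyl ring with fluorine para to C2. H3 passes from B3 to C2: B3-H3 breaks and H3-C2 forms. H1 passes from N1 to O9: H1-N1 breaks and H1-O9 forms. C2-O9 drops to a single bond. The products are aminoborane, `[BH2:3][NH2:1]`, with two hydrogens on each of B3 and N1 and no formal charge, and the alcohol `COC[C@H:2]([OH:9])c1ccc(F)cc1`. In the alcohol, C2 bears the former H3, the hydroxyl oxygen O9, the methoxymethyl group and the fluorinated ring; these four different substituents make C2 a stereocentre, drawn as one enantiomer. The geometries are those optimised in the gas phase, and a solvent model enters by single-point energies on them; the level is B3LYP-D3(BJ)/def2-SVP throughout, and the kind of energy is electronic; as its zero a barrier has the separated molecules. For this step a barrier of 10.4 kcal/mol in a conductor-like polarizable continuum model of acetonitrile stands beside one of 11.9 kcal/mol in the SMD (solvation model based on density) continuum model of acetonitrile: the change of model shifts the barrier by +1.5 kcal/mol. Looking at all 292 counted steps of this class, the shifts centre on a median of +1.4 kcal/mol, with eight of ten inside +1.1 kcal/mol to +1.6 kcal/mol; this step, itself counted, lies within that span. When a further step of the class is taken up, its barrier in the conductor-like model of acetonitrile plus 1.4 kcal/mol stands for the one in the SMD model of acetonitrile; the margin on that is 0.3 kcal/mol, the farthest that the span runs from its median; such a margin leaves each model's own error aside. With this step's own numbers the rule reads 10.4 kcal/mol plus 1.4 kcal/mol, or 11.8 kcal/mol, and the calculation in the SMD model of acetonitrile has 11.9 kcal/mol, and that leaves 0.1 kcal/mol, inside the margin; without the 1.4 kcal/mol of the rule the gap is 1.5 kcal/mol.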